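Four carbons in a row, and the two ends must meet. The forecaster thought of a ring closure of the diene unit as soon as it saw `C[C:9](=[C:6](N)N)/[CH:2]=[CH:8]\O`. I follow the drawing. C6 carries two amino groups. C8 carries the hydroxy group. C9 carries the methyl group and sits next to C2. The product is `C[C:9]1=[CH:2][C@@H:8](O)[C:6]1(N)N`, a ring of four carbons.

I go through the bonds. C6-C8 forms. C6-C9 drops to a single bond. C9-C2 rises to a double bond. C8-C2 drops to a single bond. One new bond, none broken.

Now the forecaster's reasoning. The forecaster reasoned that the groups on both ends would do nothing to ease the closure. It reasoned that they would give up their conjugation with the diene while the ends turn. The forecaster expected a costly product with a small ring. From an energetically costly step it expected a transition state that resembles the product. The forecaster pictured C6 and C8 already drawn close at the saddle point, though the gap should still exceed a normal single bond. The barrier should be high, in the forecaster's view.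

I commit to that picture and turn to the calculation. Geometry comes ahead of energy. The reacting atoms make a ring of four atoms at the saddle point, and the calculation gives C6-C8 at 2.23 Å at the transition state. At the far side it gives C6-C8 at 1.59 Å at the product end of the path. The saddle point has a single imaginary frequency of 487i cm-1. As for the course, the path runs in one stage.

How far have the bonds gone? A convention is needed: by bond order is meant the Wiberg bond order in the IAO basis, by charge the IAO charge, at B3LYP-D3(BJ)/def2-SVP. The calculation gives C6-C8 with a bond order of 0.42 at the transition state and C6-C9 with a bond order of 1.17. The other two come out as C9-C2 with a bond order of 1.55 and C8-C2 with a bond order of 1.31. On progress, C6-C8 has covered 44% of the way to its product bond order.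

What of the charges on the two ends? For C6 the calculation gives a charge of 0.20 e on C6 at the reactant end of the path and then a charge of 0.23 e on C6 at the transition state. For C8 it gives a charge of 0.04 e on C8 at the reactant end of the path and then a charge of -0.03 e on C8 at the transition state.

Now the energies. A second convention: energies are given in electronic energy at ωB97M-V/def2-TZVP//B3LYP-D3(BJ)/def2-SVP in the gas phase, unless something else is named, and a barrier is counted from the minimum at the reactant end of the path. The calculation gives a barrier of 54.9 kcal/mol in electronic energy above the minimum at the reactant end of the path at ωB97M-V/def2-TZVP//B3LYP-D3(BJ)/def2-SVP in the gas phase. Across the methods, on this one geometry the barrier in electronic energy above the minimum at the reactant end of the path in the gas phase comes to 53.5 kcal/mol at B3LYP-D3(BJ)/def2-SVP, 56.9 kcal/mol at M06-2X/def2-TZVP and 54.9 kcal/mol at ωB97M-V/def2-TZVP. For the whole step the calculation gives a reaction energy of 14.2 kcal/mol in electronic energy between the minima at the two ends of the path at ωB97M-V/def2-TZVP//B3LYP-D3(BJ)/def2-SVP in the gas phase.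

I take the guesses one at a time. On the distance: the blind forecast of 2.15 Å for C6-C8 at the transition state came out 0.08 Å too short, which counts as a hit. On the place of the saddle point: the blind forecast that the transition state would be late does not hold: the saddle point is central. On the height: the blind forecast of 44.0 kcal/mol for the barrier in electronic energy above the minimum at the reactant end of the path at ωB97M-V/def2-TZVP//B3LYP-D3(BJ)/def2-SVP in the gas phase came out 10.9 kcal/mol too low.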